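Student: When someone quotes the barrier of this step, which number do they mean?

Tutor: Begin with the drawing: `C1CC1[S-:9].C[S:1][S:8]c1ccccc1Cl>>C[S:1][S:9]C1CC1.Clc1ccccc1[S-:8]`. The anion has a ring of three carbons. S9 sits on that ring and carries the negative charge. In the neutral molecule, S1 holds a methyl group and is bonded to S8. S8 sits on a benzene ring, and a chlorine stands on the ring carbon next to the one bearing S8. Comparing the two sides, S9-S1 forms and S1-S8 breaks.

As drawn, from left to right, this step is a thiol-disulfide exchange, in which a thiolate attacks one sulfur of a disulfide and the other sulfur leaves as a thiolate. This calculation treats one thiolate anion and one disulfide in a continuum model of the solvent, with no explicit solvent molecule and with no thiol or added base.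

Now the questions. How high does the saddle point between the two ends stand? In which kind of energy is that height given, and from which zero is it counted? Where does the step end up? One saddle point carries several numbers, all of them correct, so we will take them patiently, one at a time.

We need a common ground for the first number. What follows is electronic energy at ωB97M-V/def2-TZVP on geometries from B3LYP-D3(BJ)/ma-def2-SVP (with p functions on hydrogen) in a conductor-like polarizable continuum model of water, with each barrier counted from the separated molecules, wherever nothing else is named; the geometries were optimised in that medium too. On that ground the step has a barrier that comes to 2.5 kcal/mol above the separated molecules, in electronic energy at ωB97M-V/def2-TZVP//B3LYP-D3(BJ)/ma-def2-SVP (with p functions on hydrogen) in a conductor-like polarizable continuum model of water.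

Now walk from one kind of energy to the next. Zero-point energy is the vibrational energy that a molecule keeps even in its lowest vibrational state. With that term included, the step has a barrier that comes to 2.7 kcal/mol above the separated molecules, in electronic energy with zero-point energy at ωB97M-V/def2-TZVP//B3LYP-D3(BJ)/ma-def2-SVP (with p functions on hydrogen) in a conductor-like polarizable continuum model of water.

Enthalpy comes next, and the step shows a barrier that comes to 3.0 kcal/mol above the separated molecules, in enthalpy at ωB97M-V/def2-TZVP//B3LYP-D3(BJ)/ma-def2-SVP (with p functions on hydrogen) in a conductor-like polarizable continuum model of water.

Then comes free energy, where the calculation places a barrier that comes to 13.5 kcal/mol above the separated molecules, in free energy (harmonic, 1 atm) at ωB97M-V/def2-TZVP//B3LYP-D3(BJ)/ma-def2-SVP (with p functions on hydrogen) in a conductor-like polarizable continuum model of water.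

What happens when the low modes get a different treatment? The step then has a barrier that comes to 15.4 kcal/mol above the separated molecules, in free energy (low modes after Grimme, 1 atm) at ωB97M-V/def2-TZVP//B3LYP-D3(BJ)/ma-def2-SVP (with p functions on hydrogen) in a conductor-like polarizable continuum model of water.

The standard state is the remaining switch. Moving to it, the harmonic treatment gives a barrier that comes to 11.6 kcal/mol above the separated molecules, in free energy (harmonic, 1 M) at ωB97M-V/def2-TZVP//B3LYP-D3(BJ)/ma-def2-SVP (with p functions on hydrogen) in a conductor-like polarizable continuum model of water.

With the Grimme treatment, the same standard state gives a barrier that comes to 13.5 kcal/mol above the separated molecules, in free energy (low modes after Grimme, 1 M) at ωB97M-V/def2-TZVP//B3LYP-D3(BJ)/ma-def2-SVP (with p functions on hydrogen) in a conductor-like polarizable continuum model of water.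

Now turn to the zero itself. From where is the barrier counted? The two partners can be taken apart at a distance, or they can be taken as the complex that they form at the reactant end of the path, and that minimum is a starting point of its own. From that complex, the step has a barrier that comes to 7.0 kcal/mol above the complex of the two partners, in electronic energy at ωB97M-V/def2-TZVP//B3LYP-D3(BJ)/ma-def2-SVP (with p functions on hydrogen) in a conductor-like polarizable continuum model of water.

The same starting point yields a barrier that comes to 7.3 kcal/mol above the complex of the two partners, in free energy (harmonic, 1 M) at ωB97M-V/def2-TZVP//B3LYP-D3(BJ)/ma-def2-SVP (with p functions on hydrogen) in a conductor-like polarizable continuum model of water.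

How far apart do the two zeros lie? Counted from the complex of the two partners the barrier in electronic energy at B3LYP-D3(BJ)/ma-def2-SVP (with p functions on hydrogen) in a conductor-like polarizable continuum model of water is 5.0 kcal/mol higher than counted from the separated molecules. The depth of the complex is no sharp number here: in a double-zeta basis close partners borrow each other's basis functions, and that lowers both the complex and the transition state by a few kcal/mol against the separated molecules.

Where does the step lead?

The step has a -11.1 kcal/mol reaction energy between the minima at the two ends of the path, in electronic energy at B3LYP-D3(BJ)/ma-def2-SVP (with p functions on hydrogen) in a conductor-like polarizable continuum model of water.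

The step shows a -11.8 kcal/mol reaction energy between the minima at the two ends of the path, in electronic energy at ωB97M-V/def2-TZVP//B3LYP-D3(BJ)/ma-def2-SVP (with p functions on hydrogen) in a conductor-like polarizable continuum model of water.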